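I start with what sits on the reacting atoms in `C/[C:5]([N:7]=[N+:8]=[N-:1])=[N:2]\c1ccccc1F>>C[c:5]1[n:7][n:8][n:1][n:2]1-c1ccccc1F`. C5 carries a methyl group and a double bond to N2. N2 carries a phenyl ring with fluorine at the ortho position. C5 also carries the azide chain, N7, N8 and N1, and N1 is its terminal nitrogen. I commit to the one new bond: N2-N1 forms. The drawing shows nothing breaking. The product is a five-membered ring of four nitrogens and one carbon. As drawn, from left to right, this step is an azide-tetrazole ring closure.

What would one expect from the structures alone? The forecaster reasoned that the lone pair on N2 should attack N1. It thought the electrons would flow in concert around the new ring. The forecaster judged the drawn arrangement to be the productive one. The ortho fluorine should weaken N2 a little, and the methyl group should assist it mildly. The forecaster reasoned that the main cost would be bending the linear azide and losing its delocalization. The forecaster expected the step to release energy, since an aromatic ring should replace an open chain and a new sigma bond should form. Lost azide delocalization was expected to offset part of that gain.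

Now I need an energy. Unless something else is named, an energy here is an electronic energy at ωB97M-V/def2-TZVP on geometries from B3LYP-D3(BJ)/def2-SVP in the gas phase, and a barrier is counted from the reactant at its lowest located minimum. The calculation gives a barrier of 15.2 kcal/mol in electronic energy above the reactant at its lowest located minimum at ωB97M-V/def2-TZVP//B3LYP-D3(BJ)/def2-SVP in the gas phase. On the height of the climb, the blind forecast of 17.0 kcal/mol for the barrier in electronic energy above the reactant at its lowest located minimum at ωB97M-V/def2-TZVP//B3LYP-D3(BJ)/def2-SVP in the gas phase came out 1.8 kcal/mol too high, which counts as a hit.

From where do I count? The reactant here is one molecule. The path has a starting point of its own, the minimum at its reactant end. That start carries a barrier of 15.2 kcal/mol in electronic energy above the minimum at the reactant end of the path at ωB97M-V/def2-TZVP//B3LYP-D3(BJ)/def2-SVP in the gas phase.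

Next I hold the geometries still and change the method. Keeping the structures of the saddle point and of the minima on both sides as B3LYP-D3(BJ)/def2-SVP gave them, the barrier in electronic energy above the reactant at its lowest located minimum in the gas phase is 14.4 kcal/mol at B3LYP-D3(BJ)/def2-SVP, 15.9 kcal/mol at M06-2X/6-31G(d), 16.6 kcal/mol at ωB97X-D/def2-TZVP and 15.2 kcal/mol at ωB97M-V/def2-TZVP. I take the shifts one at a time. Set against B3LYP-D3(BJ)/def2-SVP, M06-2X/6-31G(d)//B3LYP-D3(BJ)/def2-SVP raises the barrier, counted from the reactant at its lowest located minimum, by 1.5 kcal/mol, both in electronic energy in the gas phase. The second comparison runs the same way: set against B3LYP-D3(BJ)/def2-SVP, ωB97X-D/def2-TZVP//B3LYP-D3(BJ)/def2-SVP raises the barrier, counted from the reactant at its lowest located minimum, by 2.2 kcal/mol, both in electronic energy in the gas phase.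

Solvent comes last. I take one solvent under two models. Going from the gas phase to a conductor-like polarizable continuum model of acetonitrile at B3LYP-D3(BJ)/def2-SVP, in electronic energy, moves the barrier, counted from the reactant at its lowest located minimum, by 0.5 kcal/mol, which counts as about the same. Going from the gas phase to the SMD (solvation model based on density) continuum model of acetonitrile at B3LYP-D3(BJ)/def2-SVP, in electronic energy, lowers the barrier, counted from the reactant at its lowest located minimum, by 1.1 kcal/mol. The second solvent gets the same two models. Going from the gas phase to a conductor-like polarizable continuum model of toluene at B3LYP-D3(BJ)/def2-SVP, in electronic energy, moves the barrier, counted from the reactant at its lowest located minimum, by 0.2 kcal/mol, which counts as about the same. Going from the gas phase to the SMD (solvation model based on density) continuum model of toluene at B3LYP-D3(BJ)/def2-SVP, in electronic energy, moves the barrier, counted from the reactant at its lowest located minimum, by 0.9 kcal/mol, which counts as about the same.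

Where does the step lead? The path ends with a -16.4 kcal/mol reaction energy in electronic energy between the minima at the two ends of the path at ωB97M-V/def2-TZVP//B3LYP-D3(BJ)/def2-SVP in the gas phase. The geometry's method gives a -10.3 kcal/mol reaction energy in electronic energy between the minima at the two ends of the path at B3LYP-D3(BJ)/def2-SVP in the gas phase. I write down a -16.4 kcal/mol reaction energy in electronic energy between the separate, relaxed molecules of the two sides at ωB97M-V/def2-TZVP//B3LYP-D3(BJ)/def2-SVP in the gas phase. The blind forecast of -12.0 kcal/mol for the reaction energy in electronic energy between the separate, relaxed molecules of the two sides at ωB97M-V/def2-TZVP//B3LYP-D3(BJ)/def2-SVP in the gas phase came out 4.4 kcal/mol too high.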